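The question is how high the barrier is for the step that turns `[N-:3]=[N+:5]=[N:6][C:4](=O)[c:8]1cccc(Cl)c1` into `N#N` and `O=C=Nc1cccc(Cl)c1`, and what becomes of that number as the kind of energy changes.

The carbonyl carbon C4 carries the oxygen, the benzene ring through C8 and the azide chain through N6. That chain runs on through N5, formally positive, to N3, formally negative. A chlorine stands on the ring, meta to C8. Comparing the two sides of the arrow, C8-C4 breaks, N6-N5 breaks and C8-N6 forms, so the ring moves from carbon to nitrogen. C4-N6 rises to a double bond, and N5-N3 rises to a triple bond and leaves as dinitrogen. All of this belongs to one step, with one saddle point.

Two questions are open. How high does that saddle point stand above the reactant? And how does the number move when the bare electronic energy gives way to quantities that include vibration and temperature?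

Energies are given in electronic energy at ωB97M-V/def2-TZVP//B3LYP-D3(BJ)/def2-SVP in the gas phase, unless something else is named, and a barrier is counted from the reactant at its lowest located minimum. The calculation places the step at a barrier of 32.0 kcal/mol in electronic energy above the reactant at its lowest located minimum at ωB97M-V/def2-TZVP//B3LYP-D3(BJ)/def2-SVP in the gas phase. This is the starting figure for everything that comes next.

The vibrational ground state is the next thing to bring in. Once zero-point energy enters, the step has a barrier of 28.7 kcal/mol in electronic energy with zero-point energy above the reactant at its lowest located minimum at ωB97M-V/def2-TZVP//B3LYP-D3(BJ)/def2-SVP in the gas phase. For the correction alone, going from electronic energy to electronic energy with zero-point energy at B3LYP-D3(BJ)/def2-SVP in the gas phase lowers the barrier, counted from the reactant at its lowest located minimum, by 3.3 kcal/mol.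

The enthalpy of activation is the difference in enthalpy between the transition state and the reactant, so it carries the zero-point energy and the thermal energy of both. For this quantity the computed step comes out at a barrier of 29.3 kcal/mol in enthalpy above the reactant at its lowest located minimum at ωB97M-V/def2-TZVP//B3LYP-D3(BJ)/def2-SVP in the gas phase. Taken by itself, going from electronic energy to enthalpy at B3LYP-D3(BJ)/def2-SVP in the gas phase lowers the barrier, counted from the reactant at its lowest located minimum, by 2.7 kcal/mol.

Free energy is the next kind, with the harmonic treatment of the vibrations as its plain form. The step then shows a barrier of 26.8 kcal/mol in free energy (harmonic, 1 atm) above the reactant at its lowest located minimum at ωB97M-V/def2-TZVP//B3LYP-D3(BJ)/def2-SVP in the gas phase. What happens when the low modes are handled differently? Under the Grimme treatment, the step has a barrier of 27.6 kcal/mol in free energy (low modes after Grimme, 1 atm) above the reactant at its lowest located minimum at ωB97M-V/def2-TZVP//B3LYP-D3(BJ)/def2-SVP in the gas phase.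

The standard state comes last, and the harmonic treatment at the new standard state gives a barrier of 26.8 kcal/mol in free energy (harmonic, 1 M) above the reactant at its lowest located minimum at ωB97M-V/def2-TZVP//B3LYP-D3(BJ)/def2-SVP in the gas phase. With the Grimme treatment of the low modes, the step has a barrier of 27.6 kcal/mol in free energy (low modes after Grimme, 1 M) above the reactant at its lowest located minimum at ωB97M-V/def2-TZVP//B3LYP-D3(BJ)/def2-SVP in the gas phase.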